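How far along its path does the saddle point of this step lie, and where does that put the step among others of its class?

Let's begin at the reactant end of the path, before any bond has started to change, and write the step down as drawn: `C[C@:1]1(C(F)F)[CH2:6][C:2](=O)[O:7]1>>C[C:1](C(F)F)=[O:7].O=[C:2]=[CH2:6]`.

The step drawn here, read from left to right, is a [2+2] cycloreversion of a beta-lactone to a ketene and a carbonyl compound.

Take the left side slowly, one atom at a time. There is one molecule here, `C[C@:1]1(C(F)F)[CH2:6][C:2](=O)[O:7]1`, and its ring has four atoms: C1, C6, C2 and O7, closed by the bond from O7 back to C1. C2 is a carbonyl carbon. Besides its ring bonds to C6 and O7, it carries a doubly bonded oxygen that stands outside the ring and bears no label. C2, that oxygen and O7 make up an ester group inside the ring. C6 is a methylene carbon between C1 and C2, with two hydrogens and no other substituent. C1 is the substituted ring carbon, a stereocentre as drawn. Besides its ring bonds to C6 and O7, it bears a methyl group and a difluoromethyl group. The two fluorine atoms therefore stand on the carbon next to C1, and that carbon also carries one hydrogen.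

Now look at the right side, where there are two molecules. The first is a ketone, `C[C:1](=[O:7])C(F)F`. In it, C1 still bears its methyl and difluoromethyl groups, and O7 is its carbonyl oxygen. The stereocentre at C1 is gone, as C1 now carries three groups. The second is the ketene, `[CH2:6]=[C:2]=O`, a chain of C6, C2 and the unlabelled oxygen, with the two hydrogens on C6.

Comparing the two sides tells us which bonds change. Two bonds break: C6-C1 and O7-C2. C6-C2 rises to a double bond, and C1-O7 rises to a double bond. No new pair of atoms becomes bonded, as all four of these bonds are already ring bonds in the reactant. The ring divides into two fragments of two ring atoms each: C1 stays bonded to O7, and C6 stays bonded to C2. The methyl and difluoromethyl groups travel with C1 into the ketone, and the unlabelled oxygen travels with C2 into the ketene.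

Energies are electronic, at B3LYP-D3(BJ)/def2-SVP in the gas phase, counted from the minimum at the reactant end of the path; how far a bond has come means the share made of its change in Wiberg bond order between the path's two ends. The barrier comes to 53.7 kcal/mol, the reaction energy to +26.7 kcal/mol. The saddle point in numbers: C6-C1 2.27 Å (bond order 0.32) and O7-C2 1.78 Å (bond order 0.44). The 143 steps of its class, computed alike, have a median of 62% for how far the two breaking bonds have come at the saddle point, and eight of ten lie between 55% and 68%; here it is 63% on the mean: this step lies inside that span. Halved at the median of their reaction energies, +25.4 kcal/mol, these steps show a median of 57% at the saddle points of the less uphill half and of 65% in the other half: in this class the bonds have come less far at the saddle points of the less uphill steps; this step is of the more uphill half. Taken class by class, 87 classes computed alike: the classes' saddle points lie at a median of 27% in the third with the most downhill median reaction energies (-107.9 kcal/mol to -31.5 kcal/mol), 39% in the middle third, 51% in the third at the uphill end (-9.5 kcal/mol to +39.7 kcal/mol); this step's class, at +25.4 kcal/mol, belongs to the last third; for related steps textbooks know this direction, the more downhill the earlier the saddle point, as the Hammond postulate.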